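`C[N+:5]([C-:8](c1ccc(Cl)cc1)[CH:3]=[CH2:4])=[CH2:2]`

In the reactant, a para-chlorophenyl group and a vinyl group, made up of C3 and C4, sit on the carbon C8, which carries the formal negative charge. A methyl group sits on the neighbouring nitrogen N5, which carries the formal positive charge and is doubly bonded to the methylene carbon C2. The two chain ends, C2 and C4, are both unsubstituted methylene carbons. The reaction as drawn is `C[N+:5]([C-:8](c1ccc(Cl)cc1)[CH:3]=[CH2:4])=[CH2:2]>>C[N:5]1[C:8](c2ccc(Cl)cc2)=[CH:3][CH2:4][CH2:2]1`. As drawn, from left to right, this step is a 1,5-electrocyclisation of a C-vinyl azomethine ylide. The reactant `[CH2:4]=[CH:3][C-:8](c1ccc(Cl)cc1)[N+:5](=[CH2:2])C` is an open chain with formal charges of opposite sign on two bonded atoms. The product `C[N:5]1[CH2:2][CH2:4][CH:3]=[C:8]1c1ccc(Cl)cc1` is a neutral five-membered ring. On the product side the one new bond is C2-C4, and it closes the ring. No bond between two atoms is gone outright, and the drawing shows a shift of double bonds instead. N5-C2 drops to a single bond, and C3-C4 drops to a single bond. C8-C3 rises to a double bond, and this double bond lies in the ring, with the para-chlorophenyl group at its C8 end. The formal charges on N5 and C8 are absent from the product. In this class one molecule becomes another; both reaction energies are differences between the reactant and the product, each at its lowest located minimum, product side less reactant side; energies, geometries and harmonic frequencies alike come from B3LYP-D3(BJ)/def2-SVP, gas phase; 298.15 K, every species an ideal gas at 1 atm. In electronic energy the reaction energy is -38.5 kcal/mol, in free energy -35.8 kcal/mol: this step's correction comes to +2.7 kcal/mol. +1.2 kcal/mol is the entropy term by itself: with the count of molecules unchanged, translation carries over and rotation nearly so; the remaining +1.5 kcal/mol of the correction comes from zero-point energy and thermal enthalpy. For the 14,077 computed steps of whatever class in which one molecule becomes another, the largest with 26 non-hydrogen atoms, 0.0 kcal/mol is the median correction, and from -1.7 kcal/mol to +2.8 kcal/mol lie four in five; a step of an unknown class can go by its electronic reaction energy alone, give or take 2.8 kcal/mol. The 124 steps counted for this class have their median correction at +2.7 kcal/mol, and four in five of the corrections lie between +2.1 kcal/mol and +3.2 kcal/mol; this step lies inside that range. The reaction energy in free energy of a further step of this class is estimated by its electronic reaction energy plus 2.7 kcal/mol, the margin being 0.6 kcal/mol, as far as that range reaches from the median; both margins are on the correction between the two kinds of energy, neither on the level's own error. This step by the coarser rule: -38.5 kcal/mol unchanged, against -35.8 kcal/mol from the calculation, a gap of 2.7 kcal/mol, inside that rule's margin of 2.8 kcal/mol. With the class's median, -38.5 kcal/mol plus 2.7 kcal/mol, the estimate for this step, -35.8 kcal/mol, meets the computed value to the tenth; on this step the class's rule is the closer of the two.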